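`C[N+:6](=[CH2:4])[CH2-:7].COC[CH:1]=[CH2:8]>>COC[C@H:1]1[CH2:7][N:6](C)[CH2:4][CH2:8]1`

`C[N+:6](=[CH2:4])[CH2-:7].C[CH:1]=[CH2:8]>>C[N:6]1[CH2:4][CH2:8][C@H:1](C)[CH2:7]1`

One class holds both reactions shown: taken from left to right as drawn, either one is a 1,3-dipolar cycloaddition of an azomethine ylide to an alkene.

One group is changed between the two: the methoxymethyl member has a methoxymethyl group where the methyl member has a methyl group. On the left-hand side of each reaction stand two separate molecules. One is the azomethine ylide, with C4 double-bonded to N6, a positive charge on N6 and a negative charge on C7. The other is the alkene, with its double bond between C8 and C1. On the right-hand side stands one molecule, a five-membered ring of C1, C7, N6, C4 and C8, with no formal charges. That ring has two bonds that the left-hand side lacks: C4-C8 and C7-C1. No bond is lost outright: C4-N6 drops to a single bond, and C8-C1 drops to a single bond. The changed group sits directly on C1 on both sides, an atom whose bonds change. In the methoxymethyl member, its oxygen stands one carbon away from C1.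

One definition serves both members: right-hand side less left-hand side, taken between the separate, relaxed molecules of the two sides; which member has the lower, that is the more negative, reaction energy is said only for differences above 1.0 kcal/mol; the same structures, those optimised at B3LYP-D3(BJ)/def2-SVP, are used at both levels; neither the kind of energy nor the medium changes: each number is an electronic reaction energy in the gas phase.

For the reaction energy at M06-2X/def2-TZVP the calculation returns -72.3 kcal/mol for the methoxymethyl member and -70.1 kcal/mol for the methyl member: a difference of 2.2 kcal/mol, and the methoxymethyl member lies lower.

The reaction energies at ωB97M-V/def2-TZVP are -75.9 kcal/mol (the methoxymethyl member) and -73.4 kcal/mol (the methyl member); the methoxymethyl member's reaction energy is the lower of the two, by 2.5 kcal/mol.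

The difference, the methyl member's reaction energy less the methoxymethyl member's, is itself a reaction energy: that of a formal exchange, the methyl member's reaction run forwards and the methoxymethyl member's run backwards.

On going from M06-2X/def2-TZVP to ωB97M-V/def2-TZVP the reaction energy of the methoxymethyl member shifts by -3.6 kcal/mol, the one of the methyl member by -3.3 kcal/mol: the difference goes from +2.2 kcal/mol to +2.5 kcal/mol, a change of 0.3 kcal/mol.

From 354 reactions of this class 381 pairs were formed and counted: a reaction energy shifts by 4.5 kcal/mol in the median, a difference by 0.3 kcal/mol (sizes only); eight in ten differences change by 0.7 kcal/mol at most; 293 pairs can be ranked at M06-2X/def2-TZVP, and at ωB97M-V/def2-TZVP the ranking is unchanged in 272, reversed in none and lost, as too close, in 21; that count includes this pair.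

If the pair is a new one of this class, carry the difference at M06-2X/def2-TZVP over unchanged; eight times out of ten the difference at ωB97M-V/def2-TZVP lies within 0.7 kcal/mol of that; of the 293 ranked pairs the ranking survives in 272; single reaction energies are shifted at least twice as much, 4.5 kcal/mol against 0.3 kcal/mol in the median; whether either level is right in itself, these counts do not say.

Carried over unchanged, this pair's difference would be off by 0.3 kcal/mol, within the 0.7 kcal/mol allowed; at M06-2X/def2-TZVP as at ωB97M-V/def2-TZVP, the lower reaction energy belongs to the methoxymethyl member.

How often such an estimate holds was counted on some computed cases of the class; for further cases it may hold less often.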